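On the nitrone `COC(=O)C[N+:3](=[CH2:8])[O-:5]`, C8 is a bare methylene, and N3 carries O5 plus a methylene arm ending in the methyl ester. As drawn, N3 has the formal positive charge and O5 the formal negative charge. On the alkene `C[C:1]([N+](=O)[O-])=[CH2:2]`, C2 is a bare methylene, and C1 carries a methyl group and a nitro group. So one alkene end is plain and the other substituted, and the fork is about which nitrone end meets which.

Two bonds form on every path, and the new ring has five atoms as drawn. With the substituted carbon at oxygen, C8-C2 and O5-C1 close: `COC(=O)C[N+:3](=[CH2:8])[O-:5].C[C:1]([N+](=O)[O-])=[CH2:2]>>COC(=O)C[N:3]1[CH2:8][CH2:2][C@@:1](C)([N+](=O)[O-])[O:5]1`. With the substituted carbon at carbon, C8-C1 and O5-C2 close: `COC(=O)C[N+:3](=[CH2:8])[O-:5].C[C:1]([N+](=O)[O-])=[CH2:2]>>COC(=O)C[N:3]1[CH2:8][C@:1](C)([N+](=O)[O-])[CH2:2][O:5]1`. In both pairings C8-N3 drops to a single bond, and C1-C2 drops to a single bond. Each pairing comes as an exo and an endo path, and at all four transition states the reacting atoms form a ring of five atoms. That gives four names to keep apart: exo substituted carbon at oxygen, endo substituted carbon at carbon, exo substituted carbon at carbon, endo substituted carbon at oxygen.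

From the structures the forecaster reasoned that the nitro group would pull electron density away from C2. That terminal carbon should then receive O5 as the nucleophilic end of the nitrone. C8 would then bond to C1, with the negative charge building there spreading into the nitro group. The forecaster judged that O5 on C1 would be an electronically mismatched arrangement. The forecaster expected that both carbon-at-carbon paths would have barriers below both carbon-at-oxygen paths. The forecaster thought that the large nitro group would meet repulsion near the ester-bearing arm in an endo approach. The forecaster expected that exo would lie below endo in each pair, and that this gap would be smaller than the gap between the pairs.

Energies are given in electronic energy at ωB97M-V/def2-TZVP//B3LYP-D3(BJ)/def2-SVP in the gas phase, unless something else is named, and a barrier is counted from the separated molecules. On the order of the four, the blind forecast that the barriers would rise in the order the exo substituted carbon at carbon path, the endo substituted carbon at carbon path, the exo substituted carbon at oxygen path and the endo substituted carbon at oxygen path does not hold: in rising order of the barrier in electronic energy above the separated molecules at ωB97M-V/def2-TZVP//B3LYP-D3(BJ)/def2-SVP in the gas phase: the endo substituted carbon at oxygen path, 3.0 kcal/mol; the endo substituted carbon at carbon path, 4.7 kcal/mol; the exo substituted carbon at oxygen path, 6.7 kcal/mol; the exo substituted carbon at carbon path, 8.2 kcal/mol.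

Now the saddle points, one at a time. Two things to note for each: the lengths of the forming bonds and how far those bonds have come. Bond orders are Wiberg bond orders in the IAO basis, at B3LYP-D3(BJ)/def2-SVP.

The optimised structure of the path to start with has lengths of 2.10 Å for C8-C2 and 2.24 Å for O5-C1 at the transition state of the exo substituted carbon at oxygen path. The two forming bonds have made 33% of their change in bond order on average, and the transition state of the exo substituted carbon at oxygen path is early. At the transition state of the exo substituted carbon at oxygen path, O5-C1 is less advanced than C8-C2.

The next transition state has lengths of 2.26 Å for C8-C1 and 1.89 Å for O5-C2 at the transition state of the endo substituted carbon at carbon path. The two forming bonds have made 41% of their change in bond order on average, and the transition state of the endo substituted carbon at carbon path is central.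

Then comes a transition state with lengths of 2.22 Å for C8-C1 and 1.94 Å for O5-C2 at the transition state of the exo substituted carbon at carbon path. The two forming bonds have made 40% of their change in bond order on average, and the transition state of the exo substituted carbon at carbon path is early.

The remaining one has lengths of 2.07 Å for C8-C2 and 2.26 Å for O5-C1 at the transition state of the endo substituted carbon at oxygen path. The two forming bonds have made 33% of their change in bond order on average, and the transition state of the endo substituted carbon at oxygen path is early. At the transition state of the endo substituted carbon at oxygen path, O5-C1 is less advanced than C8-C2.

How even are the two bond formations on each path? In rising order of the synchronicity at the transition state: the endo substituted carbon at oxygen path, 0.66; the exo substituted carbon at oxygen path, 0.72; the endo substituted carbon at carbon path, 0.78; the exo substituted carbon at carbon path, 0.85.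

Next, the two endo paths side by side. The barrier in electronic energy above the separated molecules at ωB97M-V/def2-TZVP//B3LYP-D3(BJ)/def2-SVP in the gas phase of the endo substituted carbon at oxygen path lies 1.7 kcal/mol below that of the endo substituted carbon at carbon path, and the endo substituted carbon at oxygen path is favoured over the endo substituted carbon at carbon path, of the paths computed. Over all four paths the calculation finds a range of 5.2 kcal/mol between the lowest and the highest value of the barrier in electronic energy above the separated molecules at ωB97M-V/def2-TZVP//B3LYP-D3(BJ)/def2-SVP in the gas phase in the series.

Does the share of bond-order change reached at the transition state go along with the barrier here?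

Among the four paths, in three of the four pairs that differ in both, the lower barrier in electronic energy above the separated molecules at ωB97M-V/def2-TZVP//B3LYP-D3(BJ)/def2-SVP in the gas phase goes with the smaller mean share of their change in bond order that the two forming bonds have made at the transition state, in the other one with the larger; in two further pairs the barrier differs though that share does not.

Now the reaction energies. In rising order of the reaction energy in electronic energy between the separate, relaxed molecules of the two sides at ωB97M-V/def2-TZVP//B3LYP-D3(BJ)/def2-SVP in the gas phase: the endo substituted carbon at oxygen path, -43.1 kcal/mol, and the exo substituted carbon at oxygen path, -43.0 kcal/mol, about the same; the endo substituted carbon at carbon path, -37.9 kcal/mol, and the exo substituted carbon at carbon path, -37.2 kcal/mol, about the same.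

Does the reaction energy go along with the barrier here?

Among the four paths, in three of the four pairs that differ in both, the lower barrier in electronic energy above the separated molecules at ωB97M-V/def2-TZVP//B3LYP-D3(BJ)/def2-SVP in the gas phase goes with the lower reaction energy between the separate, relaxed molecules of the two sides, in the other one with the higher; in two further pairs the barrier differs though the reaction energy does not.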